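Here is today's reaction, class: `C/[N:5]=[N+:3](/C)[O-:4].COC(=O)[CH:9]=[CH2:1]>>COC(=O)[C@H:9]1[O:4][N:3](C)[N:5](C)[CH2:1]1`. The bonds to be made are N5-C1 and O4-C9. Which bonds have to go? No bond breaks, but N5-N3 and C1-C9 each drop to a single bond.

Now read the two partners, and take your time over the drawing. On the left you have `C/[N:5]=[N+:3](/C)[O-:4]`, an azoxy compound with one methyl group on N5 and another on N3. N3 carries a formal positive charge, O4 carries a formal negative charge, and a double bond joins N5 to N3. So what is the reacting unit on this side? It is the chain of three atoms N5, N3 and O4, with N5 and O4 at its two ends. The other partner is `[CH2:1]=[CH:9]C(=O)OC`, methyl acrylate. Its double bond joins C1, a methylene end, to C9, which bears the ester group.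

Which end goes to which? The labels tell you: N5 takes C1 and O4 takes C9, so the ester group stands on the carbon bonded to oxygen. What do you get? You get `COC(=O)[C@@H:9]1[CH2:1][N:5](C)[N:3](C)[O:4]1`, a five-membered ring that runs C9, O4, N3, N5, C1 and back to C9. Count the neighbours of each ring atom for yourself. N3 and N5 each keep a methyl group and are now bonded to three atoms, O4 links N3 to C9, C1 keeps its two hydrogens, and C9 keeps its ester group and its one hydrogen. No formal charge remains anywhere in the ring.

And the saddle point between these structures? The optimised structure has the reacting atoms in a ring of five atoms, and its shape is exo, with the ester carbonyl group s-cis to the C1-C9 double bond. How high does it stand?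

Energies are electronic, at B3LYP-D3(BJ)/def2-SVP; the barrier is counted from the complex of the two partners; each number in a solvent rests on single points at the gas-phase geometries and is set against the gas phase; 0.5 kcal/mol or less counts as about the same. In the calculation the step has a barrier of 27.7 kcal/mol in the gas phase. For acetonitrile, the conductor-like model raises the barrier by 0.2 kcal/mol; SMD lowers it by 0.4 kcal/mol: both count as about the same as in the gas phase. For toluene, the conductor-like model raises the barrier by 0.1 kcal/mol; SMD lowers it by 0.4 kcal/mol: both count as about the same as in the gas phase. Acetonitrile and toluene leave the barrier about where the other does, 0.1 kcal/mol apart, both in the conductor-like model. The charges are IAO charges. The labelled atoms are C1 and C9 of the acrylate double bond and N3, O4 and N5 of the azoxy chain, where N5-C1 and O4-C9 form and N5-N3 and C1-C9 each drop to a single bond. At the transition state the labelled atoms bear 0.32 e less charge, signs aside, than at the reactant end of the path. Take 100 steps computed alike whose labelled atoms bear over 0.10 e less charge, signs aside, at the transition state: acetonitrile in the conductor-like model lowers the barrier in 31 of them, leaves it about the same in 36 and raises it in 33; this step is among the 36 with about the same barrier; in SMD acetonitrile leaves this step's barrier about the same.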